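Before trusting any barrier for this step, look at what the drawing alone can tell. In `CO[C:8](C)(C)[C:5]#[N:1]` the carbon C8 carries a methoxy group, two methyl groups and the cyano carbon C5, which is triply bonded to the terminal nitrogen N1. In the product `CO[C:8](C)(C)[N+:1]#[C-:5]` the same C8 keeps its methoxy group and both methyl groups, yet its fourth partner is now N1, drawn with a positive formal charge, while C5 sits at the end with a negative one. Two changes are therefore required. C8-C5 breaks. C8-N1 forms. The two-atom unit of C5 and N1 stays joined throughout and merely changes the end by which it is held.

What has to be known next? The height of the saddle point between the two minima, and also what that height is counted from and in which kind of energy. The convention comes ahead of any value: unless something else is named, an energy here is an electronic energy at B3LYP-D3(BJ)/def2-SVP in the gas phase, and a barrier is counted from the minimum at the reactant end of the path. The saddle point and the minima on both sides were optimised at B3LYP-D3(BJ)/def2-SVP; every other level named below is a single point on those structures.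

How high is the barrier, and what does each level make of it? For this migration of C8 from one end of the cyano unit to the other, the barrier in electronic energy above the minimum at the reactant end of the path in the gas phase, always with the saddle point and the minima on both sides as optimised at B3LYP-D3(BJ)/def2-SVP, comes to 51.4 kcal/mol at B3LYP-D3(BJ)/def2-SVP, 52.6 kcal/mol at B3LYP/def2-SVP and 49.9 kcal/mol at ωB97M-V/def2-TZVP.

What separates reactant and product at the two ends of the path? At the geometry's own level the computation yields a reaction energy of 14.7 kcal/mol in electronic energy between the minima at the two ends of the path at B3LYP-D3(BJ)/def2-SVP in the gas phase. With the dispersion term left out it comes to a reaction energy of 15.0 kcal/mol in electronic energy between the minima at the two ends of the path at B3LYP/def2-SVP//B3LYP-D3(BJ)/def2-SVP in the gas phase. The third level returns a reaction energy of 15.0 kcal/mol in electronic energy between the minima at the two ends of the path at ωB97M-V/def2-TZVP//B3LYP-D3(BJ)/def2-SVP in the gas phase.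

A sceptic then asks what part of the barrier belongs to the dispersion term. On that point, at B3LYP-D3(BJ)/def2-SVP, in electronic energy, the D3(BJ) dispersion term lowers the barrier, counted from the minimum at the reactant end of the path, by 1.3 kcal/mol.

And what does the change of level do to the same saddle point? In the calculation, going from B3LYP-D3(BJ)/def2-SVP to ωB97M-V/def2-TZVP//B3LYP-D3(BJ)/def2-SVP, in electronic energy in the gas phase, lowers the barrier, counted from the minimum at the reactant end of the path, by 1.5 kcal/mol.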